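Groups at the reacting atoms, read off the drawing: `CS[C@@]1(C)C[C@H:1]2[CH:8]=[N:4][C@:7]1(C)[N:2]=[N:3]2>>CS[C@@]1(C)C[CH:1]=[CH:8][N:4]=[C:7]1C.[N:3]#[N:2]`. C7 carries a methyl group, and its carbon neighbour is a quaternary ring carbon bearing a methylthio group and another methyl group. C1 carries one hydrogen, and its neighbour on the saturated side is a methylene group, which links straight to that quaternary carbon. C8 carries one hydrogen. N4, N2 and N3 carry no substituents at all.

Now the skeleton. C1 and C7 are the two bridgeheads of `CS[C@@]1(C)C[C@H:1]2[CH:8]=[N:4][C@:7]1(C)[N:2]=[N:3]2`, and three two-atom bridges span them: N3 and N2, joined by a nitrogen-nitrogen double bond; C8 and N4, joined by a carbon-nitrogen double bond; and the methylene with the quaternary carbon. Any two of these bridges, with the bridgeheads, make a six-membered ring.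

The step drawn here, read from left to right, is a retro-Diels-Alder loss of dinitrogen from the bicyclic adduct of an azine and an alkene.

My account of the bonds, then. Two bonds break: C7-N2 and N3-C1. These are the two links that tie the nitrogen bridge to the bridgeheads, so N2 and N3 leave as a unit, and that unit is dinitrogen, `[N:3]#[N:2]`. N2-N3 rises to a triple bond. In the remaining skeleton, C7-N4 rises to a double bond, C8-N4 drops to a single bond and C1-C8 rises to a double bond.

What stays behind is `CS[C@@]1(C)C[CH:1]=[CH:8][N:4]=[C:7]1C`, with one six-membered ring made of C1, C8, N4, C7, the quaternary carbon and the methylene. The methyl group on C7 stays on C7, which is now a doubly bonded ring carbon. C1 and C8 each keep their hydrogen. The quaternary carbon keeps its methylthio group and its methyl group, and it still carries its stereo mark in the drawing, while C1 and C7 have lost theirs.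

Note for later: the two breaking bonds end at unlike bridgeheads, one at the methyl-bearing C7, next to the quaternary carbon, and one at the hydrogen-bearing C1, next to the methylene.

How far have these two bonds got at the saddle point, and where does this step stand among its like?

At B3LYP-D3(BJ)/def2-SVP in the gas phase: electronic energies, counted from the minimum at the reactant end of the path; a bond's progress is the share made of its change in Wiberg bond order between the path's two ends. This step's barrier is 5.7 kcal/mol and its reaction energy -38.0 kcal/mol. At the saddle point C7-N2 measures 1.81 Å (bond order 0.58) and N3-C1 measures 1.80 Å (bond order 0.60). At the saddle point the two breaking bonds have come 36% of their way on the mean; its class, 376 steps computed alike, has a median of 39%, with eight of ten from 36% to 42%: this step lies at the lower edge of that span, within a point of its end. Up to a reaction energy of -35.3 kcal/mol, their median, these steps make up the more downhill half, with saddle points at a median of 38%; the other half at 39%: within a point of each other: in this class the two halves do not part; this step is of the more downhill half. Three classes, computed alike and ordered by their median reaction energies, each with that median and, behind it, the median of how far the bonds have come at its saddle points: this step's own class, 376 steps: -35.3 kcal/mol, 39%; 168 steps of the kind a [3,3]-sigmatropic rearrangement of an allylic cyanate or thiocyanate to an isocyanate or isothiocyanate: -29.7 kcal/mol, 38%; 70 steps of the kind a sulfoxide syn elimination: +1.4 kcal/mol, 50%. A next step of this step's class has 3 points to allow for around the class's median: eight of ten or more of its steps keep within that. At the more reliable ωB97M-V/def2-TZVP the median reaction energy for the sulfoxide syn elimination would be about +10 kcal/mol in place of +1.4 kcal/mol.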